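Question: how does the transfer of two hydrogens from `CC(N)N` to `C=CC` run along its path, where does the transition state lie, and how high is the barrier?

Begin with the groups next to the reacting atoms. In `N[CH:8](N)[CH3:1]`, C8 bears two amino groups and the hydrogen H8, and it is joined to the methyl carbon C1, which bears H1. In `C[CH:2]=[CH2:3]`, C2 is the inner carbon of the double bond and carries a methyl group, while C3 is the methylene end. The products are `[CH2:1]=[C:8](N)N` and `C[CH2:2][CH3:3]`. Two bonds break, H8-C8 and H1-C1. Two bonds form, C2-H8 and C3-H1. C8-C1 rises to a double bond, and C2-C3 drops to a single bond. The reacting atoms form a ring of six atoms at the transition state.

What would one expect from the structures alone? The forecaster reasoned that no intermediate could sit between the partners in such a ring, so that the path should run in one stage. The forecaster thought that the lone pairs of the two nitrogens would make H8 hydride-like, and that they would share the positive character left on C8. H1 on the plain methyl carbon was expected to have no such help, so its departure should come later. The forecaster therefore expected H8-C8 to change before C3-H1. It reasoned that two carbon-hydrogen bonds would have to be brought into a cyclic array while the alkene would give up its pi bond. The amino groups should ease this cost, in the forecaster's view, but the barrier should stay above that of an ordinary pericyclic reaction. The forecaster judged that the overall energy change would be near neutral, so that the transition state should be central.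

Now the calculation. For what follows, the level is B3LYP-D3(BJ)/def2-SVP in the gas phase and the energies are given in electronic energy, unless something else is named; a barrier is counted from the complex of the two partners. Likewise, the charges are IAO charges and the bond orders are of Wiberg's kind, in the IAO basis.

Look at the four bonds to hydrogen near the reactant end of the path: 24% into the stretch of the path in which the bonds change, the electronic energy at B3LYP-D3(BJ)/def2-SVP in the gas phase stands at 26.0 kcal/mol above the complex of the two partners; C2-H8 is 1.69 Å long (bond order 0.10), C3-H1 is 1.85 Å long (0.07), H8-C8 is 1.10 Å long (0.83), H1-C1 is 1.11 Å long (0.89).

The next thing to look at is the top of the path. There the calculation finds a barrier in electronic energy above the complex of the two partners at B3LYP-D3(BJ)/def2-SVP in the gas phase that comes to 46.4 kcal/mol. With the second functional on the same geometry comes a barrier in electronic energy above the complex of the two partners at ωB97M-V/def2-TZVP//B3LYP-D3(BJ)/def2-SVP in the gas phase that comes to 55.6 kcal/mol. On the height, the blind forecast of 42.0 kcal/mol for the barrier in electronic energy above the complex of the two partners at B3LYP-D3(BJ)/def2-SVP in the gas phase lies 4.4 kcal/mol under the calculated value.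

Where on the path does this top lie? In the computed path the transition state comes at 55% of the stretch of the path in which the bonds change. The blind forecast that the transition state would be central holds: judged by how far the bond changes have come, the transition state is central.

Do the two hydrogens cross together or one after the other? For the hydrogen leaving C8, H8-C8 is half changed at 52% of the stretch of the path in which the bonds change, and for the hydrogen arriving at C3, C3-H1 is half changed at 59% of that stretch. Turning to the sequence: the blind forecast that H8-C8 would change before C3-H1 along the path has the numbers leaning its way: they put H8-C8 ahead, though not by enough on every measure for a firm call. As for the shape of the path, the forecast that the path would run in one stage holds: the path has a single stage.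

Last, look at the same four bonds near the product end: 97% into the stretch of the path in which the bonds change, the electronic energy at B3LYP-D3(BJ)/def2-SVP in the gas phase stands at 13.6 kcal/mol above the complex of the two partners; C2-H8 is 1.07 Å long (bond order 0.91), C3-H1 is 1.10 Å long (0.90), H8-C8 is 1.88 Å long (0.04), H1-C1 is 1.88 Å long (0.06).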